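In the reaction `O=[C:9]([N:3]=[N+:4]=[N-:1])[C:2]1(C2CCC2)CCC1>>[N:1]#[N:4].O=[C:9]=[N:3][C:2]1(C2CCC2)CCC1`, C2-N3 forms, C2-C9 breaks and N3-N4 breaks. The step drawn here, read from left to right, is a Curtius rearrangement. The reactant, `O=[C:9]([N:3]=[N+:4]=[N-:1])[C:2]1(C2CCC2)CCC1`, is an acyl azide. Its carbonyl carbon C9 bears the oxygen, the ring carbon C2 and the azide nitrogen N3; N3 is joined to N4 and N4 to N1, with a formal positive charge on N4 and a formal negative charge on N1. The molecule holds two cyclobutane rings, linked by one carbon-carbon bond. C2 belongs to one ring and carries the other as a cyclobutyl substituent, so it bears no hydrogen and has four carbon neighbours: C9, the cyclobutyl carbon and two ring methylene carbons. Two molecules stand on the product side. One is dinitrogen, `[N:1]#[N:4]`, made of N1 and N4. The other is the isocyanate `O=[C:9]=[N:3][C:2]1(C2CCC2)CCC1`, in which C9 is doubly bonded to the oxygen and to N3, and N3 is bonded to C2. C2 passes from C9 to N3, and N3 leaves N4. C9-N3 rises to a double bond. N4-N1, drawn double in the azide, is triple in dinitrogen. Neither product carries a formal charge. Both levels are run on one set of geometries, from B3LYP-D3(BJ)/def2-SVP; the energies are electronic, in the gas phase; by reaction energy is meant the difference between the separate, relaxed molecules of the two sides. This step's reaction energy reads -49.8 kcal/mol at B3LYP/def2-SVP and -46.2 kcal/mol at B3LYP-D3(BJ)/def2-SVP; the shift is +3.6 kcal/mol. Within the class, over 224 counted steps, the median shift is +3.2 kcal/mol and eight of ten fall between +2.4 kcal/mol and +3.8 kcal/mol; among those counted, this step lies inside that span. Given a further step of the class, the reaction energy at B3LYP-D3(BJ)/def2-SVP is estimated as the one at B3LYP/def2-SVP plus 3.2 kcal/mol; 0.8 kcal/mol is the margin (how far that span reaches from its median); that margin is on the change of level alone. On this step: -49.8 kcal/mol plus 3.2 kcal/mol gives -46.6 kcal/mol; at B3LYP-D3(BJ)/def2-SVP the calculation gives -46.2 kcal/mol, a gap of 0.4 kcal/mol, inside the margin. This step's reaction energy is better taken from ωB97M-V/def2-TZVP, which on the same geometries gives -55.2 kcal/mol.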